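At the reactant end of the path, every bond stands as drawn on the left: the partners are the alcohol `CO` and the aldehyde `C[C@@H](C=O)C(F)(F)F`. The reaction as drawn, with labels on the reacting atoms, is `[CH3:3][OH:1].C[C@H](C(F)(F)F)[CH:9]=[O:6]>>[CH2:3]=[O:1].C[C@H](C(F)(F)F)[CH2:9][OH:6]`. The step drawn here, read from left to right, is an uncatalysed transfer of two hydrogens from an alcohol to a carbonyl group. In the alcohol, C3 carries O1 and three hydrogens, one of which is H3, and O1 carries H1. In the aldehyde, C9 is double-bonded to O6, and C9 is also joined to a carbon that bears a methyl group and a trifluoromethyl group. Comparing the two sides of the reaction gives the changes in bonding. Four of the reacting atoms belong to the alcohol and two to the aldehyde. H3 moves from C3 to C9, and H1 moves from O1 to O6. H3-C3 and O1-H1 break; H3-C9 and H1-O6 form. C3-O1 rises to a double bond, and C9-O6 drops to a single bond. The products are `C=O` and `C[C@@H](CO)C(F)(F)F`.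

To follow these changes, two conventions are needed. In what comes, bond orders are Wiberg bond orders in the IAO basis. Throughout, barriers are counted from the complex of the two partners; unless something else is named they are given in electronic energy, in the gas phase, at B3LYP-D3(BJ)/def2-SVP. Along the path, H3 and H1 are the atoms to look at: at 23% of the stretch of the path in which the bonds change the electronic energy at B3LYP-D3(BJ)/def2-SVP in the gas phase is 16.1 kcal/mol above the complex of the two partners, with H3-C9 at 1.72 Å (bond order 0.11), H1-O6 at 1.51 Å (0.14), H3-C3 at 1.12 Å (0.84), O1-H1 at 0.98 Å (0.73).

Where along the path does the transition state lie? The transition state comes at 48% of the stretch of the path in which the bonds change. For the climb to that saddle point, the calculation finds a 29.6 kcal/mol barrier in electronic energy above the complex of the two partners at B3LYP-D3(BJ)/def2-SVP in the gas phase. Beside it stands a 34.5 kcal/mol barrier in electronic energy above the complex of the two partners at ωB97M-V/def2-TZVP//B3LYP-D3(BJ)/def2-SVP in the gas phase.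

How far has the change in the bonds gone at the saddle point? The four forming and breaking bonds have made 50% of their change in bond order at the transition state, on average: by that measure (under 40% early, over 60% late) it is central; where it lies on the way, in per cent of the stretch, is another measure. How do the four bonds stand with one another there? At the transition state, H3-C9, H1-O6, H3-C3 and O1-H1 are about equally far along. Do the two breaking bonds, H3-C3 and O1-H1, change together or one after the other? Along the path H3-C3 and O1-H1 change together.

Beyond the saddle point, H3 and H1 are again the atoms to look at: at 76% of the stretch of the path in which the bonds change the electronic energy at B3LYP-D3(BJ)/def2-SVP in the gas phase is 16.3 kcal/mol above the complex of the two partners, with H3-C9 at 1.12 Å (bond order 0.84), H1-O6 at 0.98 Å (0.73), H3-C3 at 1.73 Å (0.10), O1-H1 at 1.54 Å (0.14). At 76% of that stretch the path is not yet at its end: the energy there lies 12.0 kcal/mol above the minimum at the product end of the path. The step has a reaction energy in electronic energy between the minima at the two ends of the path at B3LYP-D3(BJ)/def2-SVP in the gas phase that comes to 4.3 kcal/mol.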